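On seeing the structures in front of you, the forecaster thought of a ring. Here they are, with labels on the reacting atoms: `COC[C:9]#[C:5][CH2:2][B:8](OC)OC.[CH2:3]=[O:7]>>COC[C:9](=[C:5]=[CH2:2])[CH2:3][O:7][B:8](OC)OC`. As drawn, from left to right, this step is a propargylboration of an aldehyde, in which the far end of the triple bond takes the carbonyl carbon over a ring of six. Partner A is `COC[C:9]#[C:5][CH2:2][B:8](OC)OC`, which bears C2, C5, B8 and C9, and partner B is `[CH2:3]=[O:7]`, which bears C3 and O7.

Read the drawing with me. Which bonds must change? Two bonds form, C9-C3 and B8-O7, and one breaks, C2-B8. The carbonyl bond O7-C3 drops to a single bond, and C5-C2 rises to a double bond. C2, C5 and C9 end up joined by two double bonds, and boron ends up with three oxygens around it.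

What would you make of that from the drawing alone? The forecaster reasoned that all three changes should happen in one cyclic move. It expected boron to grip the carbonyl oxygen while the new carbon-carbon bond is built, and that should make the step easy.

And the groups around the ring? The forecaster thought the two methoxy groups on boron would blunt its acidity and raise the barrier. It judged that the methoxymethyl group on C9 should matter only mildly. Changing an alkyne into an allene should carry a cost of its own. The forecaster inferred a single figure for the barrier from these costs.

What about the saddle point? The forecaster reasoned that boron-oxygen coordination should run ahead of carbon-carbon bonding. It expected a boron-oxygen distance near that of a dative bond, and a carbon-carbon distance that should still be long. The forecaster concluded that the transition state should be central.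

Now to the calculation. How high is the climb? Before the first figure, fix the terms: unless something else is named, an energy here is an enthalpy at M06-2X/def2-TZVP on geometries from B3LYP-D3(BJ)/def2-SVP in the gas phase, and a barrier is counted from the separated molecules. For comparison, the calculation also holds a barrier of 4.4 kcal/mol in enthalpy above the separated molecules at B3LYP-D3(BJ)/def2-TZVP//B3LYP-D3(BJ)/def2-SVP in the gas phase. The climb itself comes out as a barrier of 2.4 kcal/mol in enthalpy above the separated molecules at M06-2X/def2-TZVP//B3LYP-D3(BJ)/def2-SVP in the gas phase. The blind forecast of 14.0 kcal/mol for the barrier in enthalpy above the separated molecules at M06-2X/def2-TZVP//B3LYP-D3(BJ)/def2-SVP in the gas phase came out 11.6 kcal/mol too high.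

And the far end of the path? The step as a whole comes with a -48.5 kcal/mol reaction energy in enthalpy between the separate, relaxed molecules of the two sides at M06-2X/def2-TZVP//B3LYP-D3(BJ)/def2-SVP in the gas phase.

Let us go back to the saddle point, which carries a single imaginary frequency of 224i cm-1. Take the new carbon-carbon bond. The optimised structure has a C9-C3 distance of 2.27 Å at the transition state. The forecast of 2.25 Å for C9-C3 came out 0.02 Å too short, which counts as a hit. The path closes with a C9-C3 distance of 1.52 Å at the product end of the path.

Where is the boron-oxygen contact? The saddle point shows a B8-O7 distance of 1.60 Å at the transition state. The forecast of 1.65 Å for B8-O7 came out 0.05 Å too long, which counts as a hit. Its end point is a B8-O7 distance of 1.37 Å at the product end of the path.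

What of the bond that must break? You find a C2-B8 distance of 1.60 Å at the reactant end of the path and then a C2-B8 distance of 1.73 Å at the transition state.

Turn now from distances to the electrons, with one definition: bond orders are Wiberg bond orders in the IAO basis and charges are IAO charges, at B3LYP-D3(BJ)/def2-SVP. Where does the charge go? Partner B has given up 0.10 e of charge at the transition state, and partner A has taken up 0.10 e of charge at the transition state.

How far have the bonds come? The computed structure has a C9-C3 bond order of 0.25 at the transition state, a B8-O7 bond order of 0.63 and a C2-B8 bond order of 0.70. C9-C3 has made 25% of its change in bond order, while B8-O7 has made 58% of its change in bond order. In the same way, C2-B8 has made 23% of its change in bond order. The three forming and breaking bonds have made 35% of their change in bond order on average. The blind forecast that the transition state would be central does not hold: the transition state is early.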